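On seeing the two structures, the forecaster thought of a ring closure between a four-carbon diene and a triple bond. Before going on I fix the names: partner A is `C/[CH:7]=[CH:1]/[CH:4]=[CH:9]/OC(C)=O`, which bears C1, C4, C7 and C9, and partner B is `[CH:3]#[C:8]C#N`, which bears C3 and C8. Reading the drawn structures: C9 bears the oxygen of the ester group, C7 bears a methyl group, C8 bears the cyano group, and C3 bears only hydrogen. C7-C3 forms and C9-C8 forms, so a six-membered ring closes in the product `CC(=O)O[C@H]1C=C[C@@H](C)C=C1C#N`.

The forecaster reasoned that the oxygen and the methyl group make the diene electron-rich. It reasoned that the cyano group makes the alkyne electron-poor, so that the filled orbital of the diene should meet the empty orbital of the alkyne. The forecaster argued that the oxygen pushes the largest coefficient of the diene to the far terminus. It thought that the cyano group puts the largest coefficient of the alkyne on the unsubstituted carbon. The bond between these two carbons was therefore expected to be the tighter one at the saddle point, and the bond between the two substituted carbons was expected to stay longer. For the barrier, the forecaster reasoned that the match of the two molecules should help, while twisting the diene and bending the alkyne should cost energy. The forecaster judged that the ring closure would release much energy and that the forming bonds would remain long, so it expected an early transition state.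

Now what the calculation has, geometry before energy. The optimised saddle point, where the reacting atoms form a ring of six atoms, shows C7-C3 measuring 2.08 Å at the transition state. On this contact, the forecast of 2.18 Å for C7-C3 was 0.10 Å too long, which counts as a hit. The other new bond appears as C9-C8 measuring 2.60 Å. The forecast of 2.42 Å for C9-C8 was 0.18 Å too short.

How far have the two bonds come? A note on terms for my later self: by bond order is meant the Wiberg bond order in the IAO basis, by charge the IAO charge, at B3LYP-D3(BJ)/def2-SVP. In these terms C7-C3 stands at 38% of its change in bond order at the transition state, and C9-C8 stands at 16% of its change in bond order. Over both, the two forming bonds have made 27% of their change in bond order on average. As to where the saddle point lies on the path, the blind forecast that the transition state would be early holds: this is an early transition state.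

Next the energies. The convention for these notes: what follows is electronic energy at ωB97M-V/def2-TZVP on geometries from B3LYP-D3(BJ)/def2-SVP in the gas phase wherever nothing else is named, with each barrier counted from the separated molecules. For the whole reaction the calculation gives a reaction energy in electronic energy between the separate, relaxed molecules of the two sides at ωB97M-V/def2-TZVP//B3LYP-D3(BJ)/def2-SVP in the gas phase that comes to -65.2 kcal/mol. The climb to the saddle point comes out as a barrier of 15.5 kcal/mol in electronic energy above the separated molecules at ωB97M-V/def2-TZVP//B3LYP-D3(BJ)/def2-SVP in the gas phase. Set against that number, the blind forecast of 17.0 kcal/mol for the barrier in electronic energy above the separated molecules at ωB97M-V/def2-TZVP//B3LYP-D3(BJ)/def2-SVP in the gas phase was 1.5 kcal/mol too high, which counts as a hit.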